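`C[C:6](C)([S@@+:3](c1cccc([N+](=O)[O-])c1)[CH2-:8])[CH3:7]`

Notes to self. Bonds to make and break, by label: H7-C8, H7-C7 and C6-S3, on this reaction as drawn: `C[C:6](C)([S@@+:3](c1cccc([N+](=O)[O-])c1)[CH2-:8])[CH3:7]>>O=[N+]([O-])c1cccc([S:3][CH3:8])c1.C[C:6](C)=[CH2:7]`.

The step drawn here, read from left to right, is an alpha',beta elimination of a free sulfonium ylide over five centres, the ylide carbon taking the beta hydrogen, giving an alkene and a sulfide.

The reactant is `C[C:6](C)([S@@+:3](c1cccc([N+](=O)[O-])c1)[CH2-:8])[CH3:7]`. Apart from the nitro group's own pair of charges, its formal charges sit on S3, plus, and C8, minus. S3 has three carbon substituents: C8, a methylene carbon with two hydrogens; C6, the central carbon of a tert-butyl group; and a carbon of a benzene ring, which has a nitro group meta to the sulfur. S3 is also drawn as a stereocentre. C6 bears S3, C7 and two methyl groups, and has no hydrogen of its own. C7 is the methyl carbon of the tert-butyl group that the labels pick out, and H7 is one of its three hydrogens. Read through the reactant, the named atoms form one chain: C8, S3, C6, C7, H7.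

Now the changes. H7-C7 breaks and H7-C8 forms, with H7 passing from C7 to C8. C6-S3 breaks. C7-C6 rises to a double bond. New in the sulfide `[CH3:8][S:3]c1cccc([N+](=O)[O-])c1`: C8 is a methyl carbon bearing the former H7, and S3, with no formal charge, bears C8 and the ring carbon. New in the alkene `[CH2:7]=[C:6](C)C`: C7 is a methylene end, double-bonded to C6.

In this class one molecule passes through the saddle point; its barriers here are measured from the reactant at its lowest located minimum, at B3LYP-D3(BJ)/def2-SVP, gas phase, on that level's own geometries and harmonic frequencies. Vibrations keep half a quantum each even at absolute zero: the zero-point energy; its change on the way to the saddle point goes into the barrier. On this step a correction of -2.1 kcal/mol links the electronic barrier, 9.4 kcal/mol, to the barrier with zero-point energy, 7.3 kcal/mol. Among 62 steps of this class the correction runs from -2.4 kcal/mol to -1.9 kcal/mol in four cases of five, with -2.2 kcal/mol as its median; the step told here lies inside that range. For a further step of the class: its electronic barrier less 2.2 kcal/mol, margin 0.3 kcal/mol: enough in at least four of five counted steps. Applied here the rule yields 7.2 kcal/mol, the calculation 7.3 kcal/mol; that leaves 0.1 kcal/mol, which is inside the margin. On the same geometries the more reliable ωB97M-V/def2-TZVP gives this step an electronic barrier of 20.3 kcal/mol.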